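The two reactants are the four-membered ring ketone `CC1(C)C[CH2:5][C:3]1=O` and the aldehyde `C[CH:6]=O`. In the ring, C3 is the carbonyl carbon. On one side it is bonded to the methylene carbon C5, on the other to a ring carbon that carries two methyl groups. In the aldehyde, C6 is the carbonyl carbon, and it carries a methyl group and the hydrogen H6.

Which bonds have to change? The product is the open chain `CC(C)(C[CH2:5][C:6](C)=O)[CH:3]=O`. Set beside the reactants, it shows that C5-C3 breaks, which opens the ring, and that C6-H6 breaks in the aldehyde. In return C5-C6 forms and C3-H6 forms. So C6 becomes the carbonyl carbon of a methyl ketone, and C3 becomes the carbonyl carbon of a new aldehyde. The four reacting atoms make up a ring of four at the saddle point.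

What would one expect from the structures alone? The forecaster reasoned that an exchange of partners among four atoms in neutral closed-shell molecules should be costly. It reasoned that the opening of the small ring should ease the cost, and that the carbonyl group on C3 should help that carbon to take up the hydrogen. The forecaster thought that the aldehydic hydrogen sits on a carbon that could bond readily to C5. For the geometry, the forecaster argued that a light hydrogen atom moves easily, so its transfer to C3 should be further along. It thought that the ring bond should be only partly stretched, still kept in place by the ring frame.

How long are the four bonds at the saddle point? The calculation gives C3-H6 at 1.46 Å and C5-C6 at 2.14 Å and C6-H6 at 1.26 Å and C5-C3 at 2.06 Å at the transition state. On the new bond to hydrogen: the forecast of 1.45 Å for C3-H6 came out 0.01 Å too short, which counts as a hit. On the ring bond: the forecast of 2.15 Å for C5-C3 came out 0.09 Å too long, which counts as a hit.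

How far has each bond come? Here by bond order is meant the Wiberg bond order in the IAO basis, by charge the IAO charge, at B3LYP-D3(BJ)/def2-SVP on the data set's geometries. On the two breaking bonds: C5-C3 stands at 64% of its change in bond order at the transition state, and C6-H6 stands at 40% of its change in bond order. On the two forming bonds: C3-H6 stands at 34% of its change in bond order, and C5-C6 stands at 38% of its change in bond order. On the ring bond and the new bond to hydrogen: the blind forecast that C3-H6 would be further along than C5-C3 at the transition state does not hold: at the transition state, C5-C3 is further along than C3-H6. For the four bonds as a whole, on average the four forming and breaking bonds stand at 44% of their change in bond order at the transition state, and the transition state is central.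

How is charge spread over the ring of four? The calculation gives C5 with a charge of -0.39 e at the transition state, between C3 with a charge of 0.37 e and C6 with a charge of 0.30 e.

How high is the barrier? For the energies, barriers are counted from the separate reactants, each as the data set optimised it on its own; unless something else is named they are given in electronic energy, in the gas phase, at B3LYP-D3/TZVP. The RGD1 data set gives the energies, at B3LYP-D3/TZVP; ours, on the set's geometries, are the bond orders and charges, at B3LYP-D3(BJ)/def2-SVP; the set assigned the saddle point to this reaction with a trained classifier, and it reports no path followed from it at a DFT level. The calculation gives a barrier in electronic energy at B3LYP-D3/TZVP in the gas phase (above the separate reactants, each as the data set optimised it on its own) that comes to 62.9 kcal/mol. On this height: the blind forecast of 52.0 kcal/mol for the barrier in electronic energy at B3LYP-D3/TZVP in the gas phase (above the separate reactants, each as the data set optimised it on its own) came out 10.9 kcal/mol too low.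

How do the two sides compare? The calculation gives a reaction energy of -24.8 kcal/mol in electronic energy at B3LYP-D3/TZVP in the gas phase (between the molecules of the two sides, each as the data set optimised it on its own). For the way back, the calculation gives an 87.7 kcal/mol reverse barrier in electronic energy at B3LYP-D3/TZVP in the gas phase (above the product as the data set optimised it on its own).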